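Question: for the step `CC(=O)OCC(C)(C)[c:1]1[n:8][s:6][c:4](=O)[o:5]1>>CC(=O)OCC(C)(C)[C:1]#[N+:8][S-:6].O=[C:4]=[O:5]`, which bonds change, in what sequence, and how high is the barrier?

C1 carries a quaternary carbon with two methyl groups and a methylene that bears the acetate ester. In the five-membered ring, C1 is bonded to N8 and O5, N8 to S6, and S6 to C4. C4 also carries the exocyclic carbonyl oxygen and is bonded to O5. The step drawn here, read from left to right, is a loss of carbon dioxide from a 1,3,4-oxathiazol-2-one to a nitrile sulfide.

Two bonds break, C1-O5 and S6-C4, and no bond forms. C4 leaves with both of its oxygens as carbon dioxide. On the right of the arrow, C1 and N8 are joined by a triple bond, and S6 stands at the end of the chain.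

The forecaster judged the ester group to be a spectator. It reasoned that the cost of the step would be the loss of the ring's stabilisation and the creation of a high-energy dipole. It expected a barrier typical of an unassisted thermal ring fragmentation. The forecaster judged S6-C4 to be the weaker bond of the two, while it thought conjugation of the O5 lone pair into C1-N8 would shorten C1-O5. It expected S6-C4 to stretch first, and it expected C1-O5 to follow. The forecaster reasoned that the products would lie high above the reactant, so that the transition state should resemble them and come late. It expected a single concerted passage over one transition state, in one stage.

Now to the path itself. For all that comes next, unless something else is named, an energy here is an electronic energy at B3LYP-D3(BJ)/def2-SVP in the gas phase, and a barrier is counted from the minimum at the reactant end of the path. The bond orders are of Wiberg's kind, in the IAO basis.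

The bonds to watch are C1-O5 and S6-C4. 2% into the stretch of the path in which the bonds change, the electronic energy at B3LYP-D3(BJ)/def2-SVP in the gas phase stands at 5.8 kcal/mol above the minimum at the reactant end of the path; C1-O5 is 1.44 Å long (bond order 0.98), S6-C4 is 1.87 Å long (0.96).

Where does the transition state lie? The transition state lies at 49% of the stretch of the path in which the bonds change.

The climb to it comes out as a 41.8 kcal/mol barrier in electronic energy above the minimum at the reactant end of the path at ωB97M-V/def2-TZVP//B3LYP-D3(BJ)/def2-SVP in the gas phase. Beside that stands a 34.4 kcal/mol barrier in electronic energy above the minimum at the reactant end of the path at B3LYP-D3(BJ)/def2-SVP in the gas phase. The blind forecast of 34.0 kcal/mol for the barrier in electronic energy above the minimum at the reactant end of the path at B3LYP-D3(BJ)/def2-SVP in the gas phase was 0.4 kcal/mol too low, which counts as a hit.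

On the place of the saddle point: the blind forecast that the transition state would be late holds: the two breaking bonds have made 63% of their change in bond order at the transition state, on average: by that measure (under 40% early, over 60% late) it is late; where it lies on the way, in per cent of the stretch, is another measure.

Do the two breaking bonds change together or one after the other? C1-O5 reaches half of its change at 33% of the stretch of the path in which the bonds change, and S6-C4 reaches half of its change at 47% of that stretch. In the optimised saddle structure, at the transition state, C1-O5 is further along than S6-C4. As for the sequence of the two bonds, the blind forecast that S6-C4 would change before C1-O5 along the path has the numbers leaning against it: they put C1-O5 ahead, though not by enough on every measure for a firm call. The forecast that the path would run in one stage holds: along the path the bonds change in one stage.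

The same two bonds, C1-O5 and S6-C4, come back into view on the far side of the summit. 75% into the stretch of the path in which the bonds change, the electronic energy at B3LYP-D3(BJ)/def2-SVP in the gas phase stands at 28.4 kcal/mol above the minimum at the reactant end of the path; C1-O5 is 2.28 Å long (bond order 0.07), S6-C4 is 2.49 Å long (0.23).

The point at 75% of that stretch is not the path's end: its energy stands 19.5 kcal/mol above the minimum at the product end of the path. The step as a whole has an 8.9 kcal/mol reaction energy in electronic energy between the minima at the two ends of the path at B3LYP-D3(BJ)/def2-SVP in the gas phase.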